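`C[C:4]1=[CH:10][CH:9]=[C:3](c2ccco2)[CH2:5][S:7](=O)(=O)[CH2:2]1`

Two ring methylene groups, C2 and C5, flank the sulfonyl sulfur S7 in the reaction as drawn: `C[C:4]1=[CH:10][CH:9]=[C:3](c2ccco2)[CH2:5][S:7](=O)(=O)[CH2:2]1>>C[C:4](/[CH:10]=[CH:9]\[C:3](c1ccco1)=[CH2:5])=[CH2:2].O=[S:7]=O`. The step drawn here, read from left to right, is a cheletropic loss of sulfur dioxide from a 2,7-dihydrothiepine 1,1-dioxide to a hexa-1,3,5-triene whose middle double bond is cis along the chain. The starting material `C[C:4]1=[CH:10][CH:9]=[C:3](c2ccco2)[CH2:5][S:7](=O)(=O)[CH2:2]1` is a seven-membered ring of six carbons and one sulfur, and S7 carries two oxygens. C2 is bonded to C4, which bears a methyl group. C5 is bonded to C3, which bears a furyl ring, joined through the furan carbon next to the furan oxygen. From C3 to C4 the ring runs through C9 and C10: C3-C9 and C10-C4 are drawn as double bonds, with C9-C10 drawn as the single bond between them. C5-S7 breaks and C2-S7 breaks, which opens the ring. S7 leaves with its two oxygens as `O=S=O`. C5-C3 rises to a double bond, and C4-C2 rises to a double bond. C3-C9 drops to a single bond, C10-C4 drops to a single bond, and C9-C10 rises to a double bond. The new open chain `[CH2:2]=[C:4](C)/[CH:10]=[CH:9]\[C:3](=[CH2:5])c1ccco1` has three double bonds in a row, and each of its two ends is a methylene group: C2 on the methyl-bearing C4, and C5 on the furyl-bearing C3. One level throughout, B3LYP-D3(BJ)/def2-SVP, gas phase, geometries and harmonic frequencies included; in this class one molecule passes through the saddle point; each barrier is taken from the reactant at its lowest located minimum. Vibrations keep half a quantum each even at absolute zero: the zero-point energy; its change on the way to the saddle point goes into the barrier. -2.4 kcal/mol: that is the correction of this step, whose barrier is 20.5 kcal/mol in electronic energy and 18.1 kcal/mol with zero-point energy. 109 steps of the class are counted: their median correction is -2.7 kcal/mol, and four of five run from -3.0 kcal/mol to -2.5 kcal/mol; this step's correction lies over that range. For a further step of the class: its electronic barrier less 2.7 kcal/mol, margin 0.3 kcal/mol: enough in at least four of five counted steps. The rule's answer for this step is 17.8 kcal/mol, the calculated barrier 18.1 kcal/mol; they part by 0.3 kcal/mol: inside the margin; the margin is the greater distance from the median to an end of the range, so a step past the end nearer the median may still fall inside it. On the same geometries the more reliable ωB97M-V/def2-TZVP gives this step an electronic barrier of 37.7 kcal/mol.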